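An adenosine derivative is drawn here: `[NH:7](c1ncnc2n([C@H]3[C@H](O)[C@@H]([C@@H](CO)O3)O)cnc12)[C@@H:2]1[C@H:8]([c:4]2ccccc2)[CH2:1][CH2:3][CH2:6][CH2:5]1`

From the hydroxymethyl end, the sugar ring carries its hydroxyl groups and joins the purine through a ring nitrogen. At the far side of the purine, a ring carbon bears the amine N7, and N7 is bonded to C2 of a saturated carbocycle. The neighbouring ring atom C8 carries a phenyl group through C4. The moving part is this carbocycle, C2-C5-C6-C3-C1-C8. The motion is a cyclohexane ring passing out of its chair. The substituents N7 and C4 ride on adjacent ring atoms throughout. A neural network potential named OrbMol v2 provided both energies and geometries. In the chair, N7 on C2 is axial and C4 on C8 is equatorial. The path starts from this chair, which need not be the lower one. A chair stands at the start and a twist-boat at the end.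

The forecaster took the unsubstituted ring as a baseline for both the barrier and the end point. The axial nitrogen was judged to cost the chair only a little through contacts with the axial hydrogens on C1 and C6, as its purine-bearing arm could turn away, and leaving the chair was expected to release that cost and lower the end point a little. Against this, the phenyl group on C8 stood to lose its ideal equatorial seat and the C2-C8 torsion could tighten the contact between N7 and C4, yet the forecaster reasoned that the path could pick a twist keeping the phenyl pseudo-equatorial. Dispersion contact between the amine hydrogen and the phenyl face, or between stacked purine and phenyl rings, seemed already present in the chair, and little net change was foreseen from it. The barrier was pictured as the flattening of a ring segment that forces eclipsing. If that segment avoided the substituted C2-C8 bond, the forecaster reasoned, the barrier would stay near the parent value or slightly under it, with the axial strain partly released. The forecast therefore put both barrier and end point a little under the parent values.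

The potential aims to copy ωB97M-V/def2-TZVPD. The results below come from that path. Counting starts at the first minimum, with gas-phase electronic energy, unless said otherwise. The path crosses an 11.4 kcal/mol barrier in electronic energy. The barrier belongs to one starting conformer. For the barrier in electronic energy the forecast stood at 10.3 kcal/mol, 1.1 kcal/mol too low. The same step carries a free energy barrier of 11.4 kcal/mol at 298 K (Grimme's treatment of low modes). The end lies 5.1 kcal/mol above the start in electronic energy. The guess for end minus start in electronic energy, 4.5 kcal/mol, was 0.6 kcal/mol too low. In free energy at 298 K the end lies at 4.8 kcal/mol against the start. The profile also holds a return barrier of 6.3 kcal/mol in electronic energy. The total pucker of the ring reads 0.59 Å in the transition state, against 0.57 Å in the chair and 0.80 Å in the twist-boat. The opposite chair lies beyond this step and was left out.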